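The nitrile sulfide `c1ccc([C:1]#[N+:7][S-:2])cc1` carries a phenyl ring on C1. C1 is joined to N7 and N7 to S2, and the drawing puts the positive charge on N7 and the negative charge on S2. The enol ether `CC(C)O[CH:9]=[CH2:3]` has an isopropoxy group on C9, while C3 is a bare methylene end of the double bond between them.

In what ways can these two molecules join? Each of the two products is a five-membered ring, and the ends can pair in two ways. On the path named substituted carbon at carbon, `c1ccc([C:1]#[N+:7][S-:2])cc1.CC(C)O[CH:9]=[CH2:3]>>CC(C)O[C@@H:9]1[C:1](c2ccccc2)=[N:7][S:2][CH2:3]1`, C1-C9 and S2-C3 form, and the carbon with the isopropoxy group comes to stand beside the phenyl-bearing carbon. On the path named substituted carbon at sulfur, `c1ccc([C:1]#[N+:7][S-:2])cc1.CC(C)O[CH:9]=[CH2:3]>>CC(C)O[C@H:9]1[S:2][N:7]=[C:1](c2ccccc2)[CH2:3]1`, C1-C3 and S2-C9 form, and the same carbon comes to stand on sulfur. On each path the C9-C3 double bond drops to a single bond, and the C1-N7 triple bond drops to a double bond.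

Which pairing should suit the two molecules? From the structures the forecaster reasoned that S2 would be the nucleophilic end of the nitrile sulfide and C1 its electrophilic end. It reasoned that the oxygen lone pair would push electron density onto C3, and that C9 would best carry positive character. The forecaster judged that the matched pairing would be C3 with C1 and C9 with S2. The forecaster argued that the other pairing would be a mismatch, with electron-rich C3 forced onto electron-rich sulfur. The forecaster reasoned that this pairing would also put the isopropoxy group next to the phenyl-bearing carbon. The forecaster expected that the substituted carbon at sulfur path would have the lower barrier. The forecaster thought that this dipole would not discriminate strongly, and it expected a clear but limited gap.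

Unless something else is named, an energy here is an electronic energy at ωB97M-V/def2-TZVP on geometries from B3LYP-D3(BJ)/def2-SVP in the gas phase and a barrier is counted from the separated molecules. The blind forecast that the substituted carbon at sulfur path would have the lower barrier holds: the barrier in electronic energy above the separated molecules at ωB97M-V/def2-TZVP//B3LYP-D3(BJ)/def2-SVP in the gas phase on the substituted carbon at sulfur path, 7.8 kcal/mol, is lower than that on the substituted carbon at carbon path, 12.3 kcal/mol. As for the size of the gap, the blind forecast of 3.5 kcal/mol for the gap by which the substituted carbon at sulfur path would lie below the other, both barriers taken in electronic energy above the separated molecules at ωB97M-V/def2-TZVP//B3LYP-D3(BJ)/def2-SVP in the gas phase, came out 1.0 kcal/mol too small, which counts as a hit.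

What do the two saddle points look like? Start with the pairing that joins C9 to C1, where the optimised structure has lengths of 2.19 Å for C1-C9 and 2.65 Å for S2-C3 at the transition state of the substituted carbon at carbon path. The bond orders are of Wiberg's kind, in the IAO basis, at B3LYP-D3(BJ)/def2-SVP. On this route, the two forming bonds have made 33% of their change in bond order on average at the transition state of the substituted carbon at carbon path. Now the pairing that joins C3 to C1, where the saddle point has lengths of 2.22 Å for C1-C3 and 3.00 Å for S2-C9 at the transition state of the substituted carbon at sulfur path. Here the two forming bonds have made 24% of their change in bond order on average.

Where do these structures stand along their paths? The transition state is early in both paths.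

With both saddle points described, the two paths can be set side by side. The substituted carbon at sulfur path is favoured over the substituted carbon at carbon path, of the paths computed. In the calculation, the barrier in electronic energy above the separated molecules at ωB97M-V/def2-TZVP//B3LYP-D3(BJ)/def2-SVP in the gas phase of the substituted carbon at carbon path lies 4.5 kcal/mol above that of the substituted carbon at sulfur path.

How evenly do the two new bonds develop at each saddle point? The synchronicity at the transition state of the substituted carbon at sulfur path, 0.75, is smaller than that at the transition state of the substituted carbon at carbon path, 0.94.

The two rings at the far end of the paths come next: the reaction energy in electronic energy between the separate, relaxed molecules of the two sides at ωB97M-V/def2-TZVP//B3LYP-D3(BJ)/def2-SVP in the gas phase on the substituted carbon at carbon path, -47.7 kcal/mol, is higher than that on the substituted carbon at sulfur path, -50.9 kcal/mol.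

One further look at the same two saddle points remains: the barrier in electronic energy above the separated molecules at B3LYP-D3(BJ)/def2-SVP in the gas phase on the substituted carbon at sulfur path, 2.6 kcal/mol, is lower than that on the substituted carbon at carbon path, 6.6 kcal/mol.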